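I start with the drawing, at the atoms that react. One member in full is `Cl[C:3]1=[CH:2][CH:4]=[CH:9]C1.O=C[C:8](Cl)=[CH2:1]>>O=C[C@:8]1(Cl)[C@H:9]2C[C@:3](Cl)([CH:2]=[CH:4]2)[CH2:1]1`, the chloro member, and the same labels serve for all four. The second reactant in all four is `[CH2:1]=[C:8](Cl)C=O`. Its methylene end is C1, which carries only hydrogens. Its other alkene carbon, C8, bears a chlorine and the aldehyde group. The other reactant is a ring of five carbons with two double bonds, C3-C2 and C4-C9. C3 and C9 are the ends of that diene, and a methylene carbon closes the ring between them. C9 bears a hydrogen. C3 bears the group that varies. That group stands directly on a reacting atom.

Now the bonds. Two bonds form, C3-C1 and C9-C8. No bond breaks. C1-C8 drops to a single bond. C3-C2 drops to a single bond. C4-C9 drops to a single bond. C2-C4 rises to a double bond. The reacting atoms C3, C2, C4, C9, C8 and C1 form a ring of six atoms at the transition state. The product is bridged, as in `CO[C@:3]12[CH:2]=[CH:4][C@H:9](C1)[C@@:8](Cl)(C=O)[CH2:1]2`. C3 and C9 are its bridgeheads, linked through the old methylene carbon, through C2-C4 and through C1-C8. The varied group ends up on a bridgehead in every member.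

What differs is one group. The dienes are `Cl[C:3]1=[CH:2][CH:4]=[CH:9]C1`, `CC[C:3]1=[CH:2][CH:4]=[CH:9]C1`, `C[C:3]1=[CH:2][CH:4]=[CH:9]C1` and `CO[C:3]1=[CH:2][CH:4]=[CH:9]C1`, with chloro, ethyl, methyl and methoxy on C3. I sort them by the atom bound to C3. Ethyl and methyl attach through carbon. Chloro attaches through chlorine, methoxy through oxygen. Ethyl carries a second carbon, two bonds from C3. Methoxy carries its carbon on the oxygen, also two bonds from C3.

I have three questions. How high is each barrier? What changes from member to member along with it? How far has each new bond come at the transition state?

I take the barriers now. The level is ωB97M-V/def2-TZVP//B3LYP-D3(BJ)/def2-SVP in the gas phase and the energies are given in electronic energy, unless something else is named; a barrier is counted from the separated molecules. In rising order of the barrier in electronic energy above the separated molecules at ωB97M-V/def2-TZVP//B3LYP-D3(BJ)/def2-SVP in the gas phase: the ethyl member, 10.9 kcal/mol, and the methyl member, 11.0 kcal/mol, about the same; the chloro member, 12.1 kcal/mol, and the methoxy member, 12.6 kcal/mol, about the same. I write down a range of 1.7 kcal/mol between the lowest and the highest value of the barrier in electronic energy above the separated molecules at ωB97M-V/def2-TZVP//B3LYP-D3(BJ)/def2-SVP in the gas phase in the series.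

Next I take one quantity at a time. How much energy does each ring closure release? In rising order of the reaction energy in electronic energy between the separate, relaxed molecules of the two sides at ωB97M-V/def2-TZVP//B3LYP-D3(BJ)/def2-SVP in the gas phase: the chloro member, -32.3 kcal/mol, and the ethyl member, -31.4 kcal/mol, and the methyl member, -31.4 kcal/mol, about the same; the methoxy member, -28.3 kcal/mol.

Now I go to the transition state itself. By bond order is meant the Wiberg bond order in the IAO basis, by charge the IAO charge, at B3LYP-D3(BJ)/def2-SVP. I look at C3, the atom that bears the varied group. In rising order of the charge on C3 at the transition state: the chloro member, 0.02 e; the ethyl member, 0.05 e, and the methyl member, 0.05 e, about the same; the methoxy member, 0.23 e.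

Does the charge on C3 at the transition state go along with the barrier?

Among the four members, in two of the four pairs that differ in both, the lower barrier in electronic energy above the separated molecules at ωB97M-V/def2-TZVP//B3LYP-D3(BJ)/def2-SVP in the gas phase goes with the less positive charge on C3 at the transition state, in the other two with the more positive: the two do not go one way together.

I move to C1, the atom that meets C3. In rising order of the charge on C1 at the transition state: the methoxy member, -0.28 e; the ethyl member, -0.25 e, and the methyl member, -0.25 e, and the chloro member, -0.24 e, about the same. At the other forming bond I read C9 with a charge of -0.11 e at the transition state of the chloro member beside C8 with a charge of -0.09 e. I set next to that C9 with a charge of -0.12 e at the transition state of the methoxy member beside C8 with a charge of -0.08 e.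

How far along is the whole change? The transition state is early in all four members. I want that as a figure for each member. The two forming bonds have made 35% of their change in bond order on average at the transition state of the chloro member, and the two forming bonds have made 35% of their change in bond order on average at the transition state of the ethyl member. The two forming bonds have made 36% of their change in bond order on average at the transition state of the methyl member, and the two forming bonds have made 38% of their change in bond order on average at the transition state of the methoxy member.

Which of the two new bonds has come further? C3-C1 is further along than C9-C8 at the transition state of the chloro member, and at the transition state of the ethyl member, C3-C1 is further along than C9-C8. C3-C1 is further along than C9-C8 at the transition state of the methyl member, and at the transition state of the methoxy member, C3-C1 is further along than C9-C8.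

One question remains: how evenly do the two new bonds change in each member? In rising order of the synchronicity at the transition state: the ethyl member, 0.59, and the methyl member, 0.60, and the chloro member, 0.62, about the same; the methoxy member, 0.69.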